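Study note on one step, for my later self: `COC(=O)[C:1]1=[C:4](C)[CH2:2][S@:3](=O)[O:6][CH2:5]1>>COC(=O)[C:1]([C:4](C)=[CH2:2])=[CH2:5].O=[S:3]=[O:6]`.

The forecaster thought that C2-S3 and C5-O6 should open unevenly. As drawn, from left to right, this step is a retro-hetero-Diels-Alder loss of sulfur dioxide from a sultine to a diene.

Reading the drawing, the ring has six atoms: C1, C4, C2, S3, O6 and C5. The methyl group sits on C4, the ester group sits on C1, and S3 carries a second oxygen outside the ring. Both C2-S3 and C5-O6 break. In the drawn products C2-C4 and C1-C5 rise to a double bond, C4-C1 drops to a single bond, and O6-S3 rises to a double bond. The diene ends up with methylene ends at C2 and C5, and sulfur dioxide leaves.

Now the lengths, as somebody with only this drawing would reason about them. The forecaster reasoned that C2-S3 would be the longer and weaker of the two bonds. It reasoned that the oxygen already on sulfur could take up electron density. The forecaster argued that the methyl group on C4 should stabilise developing allylic positive character at C2 and C4, but this premise is mistaken: that charge would be shared by C2 and C1, not by C4, the middle carbon of the allyl unit. The forecaster judged that the ester group on C1 would be a poor partner for positive character at C5, and that C5-O6 should therefore trail. The forecaster pictured C2-S3 stretched well beyond a normal single bond at the transition state, and it pictured C5-O6 stretched less.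

The forecaster reasoned that the energy cost would come mostly from partly losing two sigma bonds. It expected that cost to be offset by the growing conjugation of the diene and by the freed sulfur dioxide. The forecaster assumed that fragmentations of this kind would go at mildly elevated temperature, and that its barrier figure should come from that. The forecaster reasoned that one bond would be far along while the diene was only partly formed, and it concluded that the transition state should lie in the middle of the path.

Now the energies. The setting, unless another is named: electronic energy, ωB97M-V/def2-TZVP//B3LYP-D3(BJ)/def2-SVP, the gas phase, with a barrier measured from the reactant at its lowest located minimum. This step's numbers are for its exo transition state, which lies above the endo one. The climb comes out in the calculation as a barrier of 24.1 kcal/mol in electronic energy above the reactant at its lowest located minimum at ωB97M-V/def2-TZVP//B3LYP-D3(BJ)/def2-SVP in the gas phase. The blind forecast of 27.0 kcal/mol for the barrier in electronic energy above the reactant at its lowest located minimum at ωB97M-V/def2-TZVP//B3LYP-D3(BJ)/def2-SVP in the gas phase came out 2.9 kcal/mol too high. The step as a whole carries a 10.6 kcal/mol reaction energy in electronic energy between the separate, relaxed molecules of the two sides at ωB97M-V/def2-TZVP//B3LYP-D3(BJ)/def2-SVP in the gas phase.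

Next, the geometry of the saddle point, which has a single imaginary frequency of 353i cm-1. On the sulfur side the optimised structures give C2-S3 at 1.90 Å at the reactant end of the path, then C2-S3 at 2.37 Å at the transition state. The forecast of 2.55 Å for C2-S3 came out 0.18 Å too long. On the oxygen side the path has C5-O6 at 1.45 Å at the reactant end of the path, then C5-O6 at 1.97 Å at the transition state. The forecast of 1.98 Å for C5-O6 came out 0.01 Å too long, which counts as a hit. In the motion along the imaginary mode, of the stretching of the two breaking bonds in the imaginary mode, C5-O6 makes up 77%.

How far have the bonds come? By bond order is meant the Wiberg bond order in the IAO basis, by charge the IAO charge, at B3LYP-D3(BJ)/def2-SVP. The bond order of C2-S3 at the transition state, 0.36, and that of C5-O6, 0.39, are about the same. By this measure, the two bonds have opened more evenly than the forecaster expected. Around them the saddle point has C2-C4 with a bond order of 1.44 at the transition state, C1-C5 with a bond order of 1.39 and O6-S3 with a bond order of 1.13. The ring double bond stands as C4-C1 with a bond order of 1.30. The two breaking bonds have made 58% of their change in bond order on average.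

Where does that put the saddle point on the path? The blind forecast that the transition state would be central holds: this is a central transition state.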